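In `C1[CH2:8][CH:9]1[OH:5].O=[C:7]=[NH:4]>>O=[C:7]([NH2:4])[CH2:8]C[CH:9]=[O:5]`, C8-C7 forms and N4-H5 forms. C8-C9 breaks and O5-H5 breaks. By its class are meant the steps of two public data sets, computed anew, that share its pattern of bonds formed, broken and changed in order between the same elements.

What are the two molecules? One is cyclopropanol, a three-membered ring of carbon atoms. C9 is the ring carbon that bears the hydroxyl group, made up of O5 and its hydrogen H5. C8 is a ring methylene carbon bonded to C9. The third ring carbon, also a methylene, carries no label and is bonded to both. The other molecule is isocyanic acid. Its carbon C7 bears no hydrogen and has two double bonds, one to N4 and one to an oxygen atom. N4 bears one hydrogen of its own.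

What happens at the hydroxyl group? O5-H5 breaks, and H5 becomes bonded to N4 of the other molecule. C9-O5 rises to a double bond, and C7-N4 drops to a single bond. The double bond from C7 to its oxygen stands in the product as drawn in the reactant.

What happens to the carbon ring? C8-C9 breaks, which opens the ring, and C8-C7 forms, which joins the two molecules through a new carbon-carbon bond.

Which atoms take part in the saddle point? There the reacting atoms form a ring of six atoms: C7, C8, C9, O5, H5 and N4.

What is new in the product? It is an open chain of four carbon atoms with an amide group at C7 and an aldehyde group at C9. N4 now bears two hydrogens, and C9 bears one.

On geometries from B3LYP-D3(BJ)/def2-SVP throughout: electronic energies in the gas phase, with barriers from the separated molecules. -0.6 kcal/mol: by so much this step's barrier moves from M06-2X/def2-TZVP, 43.6 kcal/mol, to ωB97M-V/def2-TZVP, 43.0 kcal/mol. Of its class 130 steps are computed alike: for them that move has a median of +0.6 kcal/mol, and eight of ten lie between -0.6 kcal/mol and +1.4 kcal/mol: this step lies at the lower edge of that span. What to allow for on a next step of this class computed alike: 1.2 kcal/mol around the barrier at M06-2X/def2-TZVP with the class's median added, as in eight of ten or more of these steps. On this step itself 43.6 kcal/mol with the median added gives 44.2 kcal/mol, 1.2 kcal/mol from the 43.0 kcal/mol at ωB97M-V/def2-TZVP: within that allowance; without the median added the miss is 0.6 kcal/mol; this step is one of the 130 steps counted.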